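`[CH2:9]=[S+:4][O-:8].C/[CH:5]=[CH:6]\c1cccc(C#N)c1`

Look first at the ring of five atoms in which the bonds change: C9, S4 and O8 from one partner, C5 and C6 from the other. Here is the reaction as drawn, with those labels on it: `[CH2:9]=[S+:4][O-:8].C/[CH:5]=[CH:6]\c1cccc(C#N)c1>>C[C@H:5]1[CH2:9][S:4][O:8][C@H:6]1c1cccc(C#N)c1`. The step drawn here, read from left to right, is a 1,3-dipolar cycloaddition of a sulfine (a thiocarbonyl oxide) to an alkene.

Now read the structures with me. C9 is a methylene end, joined to S4 by a double bond. S4 is the middle atom of the dipole and bears the formal positive charge. A single bond links it to O8, which bears the formal negative charge. In the alkene, C5 carries the methyl group and C6 carries the benzene ring with its cyano group. You can take the rest straight from the drawing. C9-C5 forms and O8-C6 forms, and these two new bonds close a ring of five atoms, running C5, C9, S4, O8, C6. C9-S4 drops to a single bond, and C5-C6 drops to a single bond. The product carries no formal charge on S4 or O8. The methyl group on C5 serves as the reference group for the shape of the transition state, and that shape is exo.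

Two conventions, and you are ready for the path. The level is B3LYP-D3(BJ)/def2-SVP in the gas phase and the energies are given in electronic energy, unless something else is named; a barrier is counted from the complex of the two partners. The bond orders are of Wiberg's kind, in the IAO basis and the charges are IAO charges.

Put your finger on C9 and C5, and on O8 and C6. 25% into the stretch of the path in which the bonds change, the electronic energy at B3LYP-D3(BJ)/def2-SVP in the gas phase stands at 17.8 kcal/mol above the complex of the two partners; C9-C5 is 2.30 Å long (bond order 0.25), O8-C6 is 2.46 Å long (0.15).

Where does the transition state lie? The transition state lies at 36% of the stretch of the path in which the bonds change. Judged by how far the bond changes have come, the transition state is early. How high is it? The calculation finds a barrier in electronic energy above the complex of the two partners at B3LYP-D3(BJ)/def2-SVP in the gas phase that comes to 19.2 kcal/mol. Beside it stands a barrier in electronic energy above the complex of the two partners at ωB97M-V/def2-TZVP//B3LYP-D3(BJ)/def2-SVP in the gas phase that comes to 27.7 kcal/mol. The path runs in one stage.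

Do C9-C5 and O8-C6 change together, or one after the other? Along the path C9-C5 changes before O8-C6. C9-C5 reaches half of its change at 39% of the stretch of the path in which the bonds change, and O8-C6 reaches half of its change at 61% of that stretch. Which of the two has come further at the transition state? At the transition state, O8-C6 is less advanced than C9-C5.

Now look at C9-C5 and O8-C6 again. 50% into the stretch of the path in which the bonds change, the electronic energy at B3LYP-D3(BJ)/def2-SVP in the gas phase stands at 15.1 kcal/mol above the complex of the two partners; C9-C5 is 1.89 Å long (bond order 0.70), O8-C6 is 2.29 Å long (0.38). Mind you, the point at 50% of that stretch is not the path's end: its energy stands 50.0 kcal/mol above the minimum at the product end of the path. The calculation gives a reaction energy of -34.9 kcal/mol in electronic energy between the minima at the two ends of the path at B3LYP-D3(BJ)/def2-SVP in the gas phase. Oxidised sulfur needs a larger basis than def2-SVP. B3LYP-D3(BJ)/def2-SVP puts this step's reaction energy too low: on the same geometries ωB97M-V/def2-TZVP gives -29.1 kcal/mol.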